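Notes to self, reacting atoms as drawn in `CC(=O)N(C)[C:3]1=[CH:8][CH:2]=[CH:4][C:9](C)(C)[S:5]1>>CC(=O)N(C)[C:3](/[CH:8]=[CH:2]\[CH:4]=[C:9](C)C)=[S:5]`: C9 carries two methyl groups and is bonded to S5 and C4, while C3, the other ring neighbour of S5, carries a nitrogen that bears one methyl group and one acetyl group. The step drawn here, read from left to right, is a six-electron ring opening of a 2H-thiopyran, in which the bond from sulfur to the saturated ring carbon breaks, to an open-chain thiocarbonyl compound with a cis middle double bond. The left-hand molecule is a six-membered ring of one sulfur and five carbons. Its double bonds are C3-C8 and C4-C2, joined through the single bond C2-C8, and C8, C2 and C4 each carry one hydrogen. The right-hand molecule is an open chain with no ring: C3 with its nitrogen and S5 at one end, C9 with its two methyl groups at the other. No pair of atoms gains a new connection on the product side; the new features are double bonds between atoms already bonded. S5-C9 breaks. S5-C3 rises to a double bond, and S5 ends as a terminal atom on C3. C8-C3 drops to a single bond. C2-C8 rises to a double bond. C4-C2 drops to a single bond. C9-C4 rises to a double bond. Only the level of the energy changes: the geometries are those of B3LYP-D3(BJ)/def2-SVP; the energies are electronic, in the gas phase; each reaction energy is taken between the reactant and the product, each at its lowest located minimum. This step's reaction energy reads 12.5 kcal/mol at M06-2X/def2-TZVP and 14.3 kcal/mol at ωB97M-V/def2-TZVP; the shift is +1.8 kcal/mol. Over 290 counted steps of this class, the median shift is +1.4 kcal/mol, with eight of ten between +0.8 kcal/mol and +1.7 kcal/mol; this step is among those counted and lies over that span. As to a further step of the class, add 1.4 kcal/mol to the value at M06-2X/def2-TZVP, and the result estimates its reaction energy at ωB97M-V/def2-TZVP, allowing 0.6 kcal/mol (how far the span above reaches from its median); the margin is on the shift between the two levels alone, not on how accurate either level is. On this step: 12.5 kcal/mol plus 1.4 kcal/mol gives 13.9 kcal/mol, where ωB97M-V/def2-TZVP gives 14.3 kcal/mol; 0.4 kcal/mol apart, inside the margin; since the margin is the span's longer side, a step beyond the end nearer the median can still lie inside it.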